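Question: how high is the barrier of the step `C(O[C@:10]([O-:6])(Oc1ccccc1)[NH2+:2][C@@H](CCC/N=C(/N)NCC=C)C(C)=O)(C)(C)C.c1[c:1](=[O:7])[nH:5]ccc1>>C([C@H](CCC/N=C(/N)NCC=C)[NH:2][C@@:10](OC(C)(C)C)([OH:6])Oc1ccccc1)(=O)C.c1c[n:5][c:1](cc1)[OH:7]`, and how long are N2-H2 and N5-H5 at its transition state?

The forecaster thought that the charge separation across C10 should be very costly in the gas phase, since nothing would stabilise the naked oxyanion or the ammonium. The change drawn is a proton relay via 2-pyridone that turns a zwitterionic tetrahedral adduct into the neutral form. As drawn, the substrate has a positive charge on N2 and a negative charge on O6, and both atoms are bonded to C10. The pyridone carries H5 on N5 and has O7 on C1. In the products those two charges are gone, the former H5 sits on O6 and the former H2 sits on O7.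

The forecaster reasoned that the oxyanion on C10 should be a very strong base. It judged that the ammonium should be a fairly strong acid, because the three oxygens on C10 would withdraw electron density from N2. The forecaster expected short contacts in the reactants, and it reasoned that the barrier should rest on these contacts and on that driving force. The forecaster assumed that zero-point loss in the two stretching modes should ease the barrier further. It pictured one concerted but asynchronous event. The forecaster reasoned that the oxyanion should pull H5 first, because that would be the strongest driving force. It argued that this should make the ring pyridonate-like and O7 basic enough to take H2. At the saddle point H5 should therefore be well stretched from N5, past the midpoint of a normal bond extension. The forecaster expected H2 to be less advanced but clearly elongated from N2, since the acidic ammonium bond should be weak and its contact to O7 short.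

The origin of both energies and geometries is the neural network potential OrbMol v2. Energies are gas-phase free energy (low modes after Grimme, 1 atm and 298 K), measured from the minimum on the reactant side; at the start of the path the molecules form one complex. The overall balance comes to a 0.0 kcal/mol reaction energy between the path's two minima, with the products together as one complex. The climb comes out as a barrier of 2.3 kcal/mol. The blind guess of 4.0 kcal/mol for the barrier lies 1.7 kcal/mol over the calculated value. A single conformer and arrangement of the partners was followed, and a lower one may exist.

Now the new bonds to oxygen. The hydrogen on O6 gives O6-H5 at 1.14 Å in the transition state and O6-H5 measuring 0.99 Å at the path's product end. The hydrogen on O7 gives H2-O7 measuring 1.50 Å in the transition state and H2-O7 measuring 1.00 Å at the path's product end. Wiberg bond orders come from GFN2-xTB. The two new bonds appear as O6-H5 with a bond order of 0.51 at the saddle and H2-O7 with a bond order of 0.19. The frame of the relay has C10-O6 with a bond order of 1.13 and O7-C1 with a bond order of 1.40. The two bonds that break have N2-H2 with a bond order of 0.70 and N5-H5 with a bond order of 0.35.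

Next is the ammonium side, with N2-H2 of length 1.04 Å in the path's first minimum and N2-H2 measuring 1.10 Å in the transition structure. The guess of 1.18 Å for N2-H2 is 0.08 Å longer than the calculated value. The pyridone side has N5-H5 measuring 1.05 Å at the path's start and N5-H5 measuring 1.36 Å at the saddle point. The forecast of 1.35 Å for N5-H5 is 0.01 Å shorter than the calculated value. The potential stands in for ωB97M-V/def2-TZVPD. To match DFT on similar steps, the energy of the saddle point was lowered by three tenths of a kcal/mol.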